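Let us begin with what the forecaster had on the board. It saw the structures, the bonds that change, the level and the medium. It saw no number of the calculation: no energy, no length, no charge.

We write the reaction as drawn: `C[O:1][CH2:7][C@@H:6](N)[CH:3](N)N>>C[O:1][C@@H:6](N)[CH2:7][CH:3](N)N`. On the left, C7 is bonded to the methoxy oxygen O1 and to C6. C6 carries an amino group and C3, and C3 carries two amino groups. On the right, O1 is bonded to C6, and C7 links C6 to C3. So C3-C7 forms and C6-O1 forms, while C3-C6 breaks and C7-O1 breaks. Every other bond stays as drawn. At the transition state the reacting atoms C3, C6, C7 and O1 form a ring of four atoms.

Now the forecaster's reasoning, in short. The forecaster reasoned that C3 and O1 would both be bridging at once. It argued that such a double shift should be costly, because two strong single bonds would be partly broken while the new ones would be only partly formed. The forecaster expected the two amino groups on C3 to ease that cost, since their lone pairs should spread out any carbocation character there. O1 should bridge between C7 and C6 at low cost through its own lone pairs. The amino group on C6 should likewise stabilize positive character left at that carbon. The forecaster concluded that the barrier would sit beneath that of an unassisted exchange, and it judged that two migrations at once could not come cheap.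

For the geometry, the forecaster expected both forming bonds to be partial at the transition state. It reasoned that C6-O1 should be shorter than C3-C7, with oxygen bridging more tightly. The forecaster thought that reactant and product would be constitutionally similar, and it expected a central transition state.

That is the whole forecast, and we can turn to the calculation. We start with the height of the path. Energies are given in electronic energy at M06-2X/def2-TZVP//B3LYP-D3(BJ)/def2-SVP in the gas phase, unless something else is named, and a barrier is counted from the minimum at the reactant end of the path. The calculation puts the climb at a 98.0 kcal/mol barrier in electronic energy above the minimum at the reactant end of the path at M06-2X/def2-TZVP//B3LYP-D3(BJ)/def2-SVP in the gas phase. The blind forecast of 42.0 kcal/mol for the barrier in electronic energy above the minimum at the reactant end of the path at M06-2X/def2-TZVP//B3LYP-D3(BJ)/def2-SVP in the gas phase came out 56.0 kcal/mol too low. For the overall change we write down a -2.8 kcal/mol reaction energy in electronic energy between the minima at the two ends of the path at M06-2X/def2-TZVP//B3LYP-D3(BJ)/def2-SVP in the gas phase.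

Next we draw the saddle point, one bond at a time, and we take the new carbon-carbon bond to begin with. In the product we read C3-C7 measuring 1.55 Å at the product end of the path, and the optimised saddle point has C3-C7 measuring 2.13 Å at the transition state. The forecast of 2.15 Å for C3-C7 came out 0.02 Å too long, which counts as a hit. On the oxygen side we write C6-O1 measuring 1.43 Å at the product end of the path and then C6-O1 measuring 2.44 Å at the transition state. The forecast of 1.95 Å for C6-O1 came out 0.49 Å too short.

Now the two bonds that break. The reactant holds C3-C6 measuring 1.54 Å at the reactant end of the path and C7-O1 measuring 1.41 Å. At the saddle point we have C3-C6 measuring 2.37 Å at the transition state and C7-O1 measuring 2.06 Å.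

Lengths alone leave the board unfinished. How far has each bond come? We add one convention here: the charges are IAO charges and the bond orders are of Wiberg's kind, in the IAO basis, at B3LYP-D3(BJ)/def2-SVP. Among the forming bonds, the bond order of C3-C7 at the transition state, 0.36, is larger than that of C6-O1, 0.11. Among the breaking bonds, the bond order of C3-C6 at the transition state, 0.21, and that of C7-O1, 0.26, are about the same.

What about the atoms at the two ends of C7-O1? The reactant has O1 with a charge of -0.39 e at the reactant end of the path and C7 with a charge of -0.04 e. At the saddle point we find O1 with a charge of -0.65 e at the transition state and C7 with a charge of -0.15 e. The other two reacting atoms come next. In the reactant we write C3 with a charge of 0.11 e at the reactant end of the path and C6 with a charge of 0.00 e. The saddle point has C3 with a charge of 0.03 e at the transition state and C6 with a charge of 0.10 e.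

We return to the bonds and take them as a set. The calculation assigns them a synchronicity of 0.65 at the transition state. Then we go through the four of them, the breaking pair and then the forming pair. C3-C6 has made 78% of its change in bond order at the transition state, and C7-O1 has made 75% of its change in bond order. C3-C7 has made 36% of its change in bond order, and C6-O1 has made 11% of its change in bond order. The four forming and breaking bonds have made 50% of their change in bond order on average. The blind forecast that the transition state would be central holds: the saddle point is central.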